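What sits on the atoms that react? In `C/[N:8]=[N+:1](\C)[N-:9]C(=O)C(F)F`, N8 and N1 each carry a methyl group, N9 carries a difluoroacetyl group, N1 has a formal positive charge and N9 a formal negative one. In `Cl[C:3]#[CH:6]`, C3 bears the chlorine and C6 a hydrogen. The product is drawn as `C[N:8]1[N:1](C)[N:9](C(=O)C(F)F)[CH:6]=[C:3]1Cl`. The new bonds are N8-C3 and N9-C6, and they close a ring of five atoms.

The step drawn here, read from left to right, is a 1,3-dipolar cycloaddition of an azimine to an alkyne.

What could be foreseen from these structures alone? The forecaster reasoned that a bent dipole would need only slight distortion. It reasoned that the methyl groups would raise the dipole's occupied frontier orbital and that the difluoroacetyl group would pull it down somewhat. The forecaster judged that the dipole would stay electron-rich. Chloroacetylene should accept electrons from that orbital, and the forecaster concluded that the match would be favourable. For the overall energy, the forecaster reasoned that two new sigma bonds would replace two pi bonds. It expected three adjacent nitrogen atoms with lone pairs to repel one another. The forecaster thought the ring would lack the benefit of a fully unsaturated triazole, and it still expected a clearly exothermic step.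

Those are arguments, so what has to be known next is the height itself. To state it, a convention is needed: barriers are counted from the separated molecules; unless something else is named they are given in electronic energy, in the gas phase, at ωB97M-V/def2-TZVP//B3LYP-D3(BJ)/def2-SVP. The calculation yields a 12.1 kcal/mol barrier in electronic energy above the separated molecules at ωB97M-V/def2-TZVP//B3LYP-D3(BJ)/def2-SVP in the gas phase. Concerning that height, the blind forecast of 16.0 kcal/mol for the barrier in electronic energy above the separated molecules at ωB97M-V/def2-TZVP//B3LYP-D3(BJ)/def2-SVP in the gas phase was 3.9 kcal/mol too high.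

Is this figure the barrier, or one barrier among several? Zero-point energy is the vibrational energy that a molecule keeps in its lowest vibrational state. Adding it brings a 12.8 kcal/mol barrier in electronic energy with zero-point energy above the separated molecules at ωB97M-V/def2-TZVP//B3LYP-D3(BJ)/def2-SVP in the gas phase. Going from electronic energy to electronic energy with zero-point energy at B3LYP-D3(BJ)/def2-SVP in the gas phase moves the barrier, counted from the separated molecules, by 0.7 kcal/mol, which counts as about the same. Enthalpy comes next, with a 12.1 kcal/mol barrier in enthalpy above the separated molecules at ωB97M-V/def2-TZVP//B3LYP-D3(BJ)/def2-SVP in the gas phase. Going from electronic energy to enthalpy at B3LYP-D3(BJ)/def2-SVP in the gas phase moves the barrier, counted from the separated molecules, by 0.0 kcal/mol, which counts as about the same.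

What of free energy? Here the saddle point stands at a 24.7 kcal/mol barrier in free energy (harmonic, 1 atm) above the separated molecules at ωB97M-V/def2-TZVP//B3LYP-D3(BJ)/def2-SVP in the gas phase. Going from electronic energy to free energy (harmonic, 1 atm) at B3LYP-D3(BJ)/def2-SVP in the gas phase raises the barrier, counted from the separated molecules, by 12.6 kcal/mol. Does the handling of the low modes alter that? The Grimme treatment gives a 24.7 kcal/mol barrier in free energy (low modes after Grimme, 1 atm) above the separated molecules at ωB97M-V/def2-TZVP//B3LYP-D3(BJ)/def2-SVP in the gas phase. And the standard state? Taking it as stated in each case, the calculation has a 22.8 kcal/mol barrier in free energy (harmonic, 1 M) above the separated molecules at ωB97M-V/def2-TZVP//B3LYP-D3(BJ)/def2-SVP in the gas phase and a 22.8 kcal/mol barrier in free energy (low modes after Grimme, 1 M) above the separated molecules at ωB97M-V/def2-TZVP//B3LYP-D3(BJ)/def2-SVP in the gas phase. Going from electronic energy to free energy (harmonic, 1 M) at B3LYP-D3(BJ)/def2-SVP in the gas phase raises the barrier, counted from the separated molecules, by 10.7 kcal/mol.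

A sceptic also asks what the electronic method contributes. Keeping the structures of the saddle point and of the minima on both sides as B3LYP-D3(BJ)/def2-SVP gave them, the barrier in electronic energy above the separated molecules in the gas phase is 5.6 kcal/mol at B3LYP-D3(BJ)/def2-SVP, 4.9 kcal/mol at PBE0-D3(BJ)/def2-SVP, 10.4 kcal/mol at PBE0-D3(BJ)/def2-TZVP, 15.1 kcal/mol at ωB97X-D/def2-TZVP and 12.1 kcal/mol at ωB97M-V/def2-TZVP. Each comparison can be read on its own. Going from B3LYP-D3(BJ)/def2-SVP to PBE0-D3(BJ)/def2-SVP//B3LYP-D3(BJ)/def2-SVP, in electronic energy in the gas phase, moves the barrier, counted from the separated molecules, by 0.7 kcal/mol, which counts as about the same. Then, going from B3LYP-D3(BJ)/def2-SVP to PBE0-D3(BJ)/def2-TZVP//B3LYP-D3(BJ)/def2-SVP, in electronic energy in the gas phase, raises the barrier, counted from the separated molecules, by 4.8 kcal/mol. Lastly, going from B3LYP-D3(BJ)/def2-SVP to ωB97X-D/def2-TZVP//B3LYP-D3(BJ)/def2-SVP, in electronic energy in the gas phase, raises the barrier, counted from the separated molecules, by 9.5 kcal/mol.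

Where does the step lead? The path ends with a -55.8 kcal/mol reaction energy in electronic energy between the minima at the two ends of the path at ωB97M-V/def2-TZVP//B3LYP-D3(BJ)/def2-SVP in the gas phase. The calculation also has a -66.4 kcal/mol reaction energy in electronic energy between the separate, relaxed molecules of the two sides at ωB97M-V/def2-TZVP//B3LYP-D3(BJ)/def2-SVP in the gas phase. The blind forecast of -42.0 kcal/mol for the reaction energy in electronic energy between the separate, relaxed molecules of the two sides at ωB97M-V/def2-TZVP//B3LYP-D3(BJ)/def2-SVP in the gas phase was 24.4 kcal/mol too high.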